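`[CH2:8]=[CH:4]CO[C@@]1(C(N(CC)c2ccccc21)=O)C(=C)c1onc(n1)-c1ccccc1.c1([C:1]#[N+:7][O-:3])ccc(F)cc1`

At what separations do C8 and C1, and C4 and O3, stand at the transition state of `[CH2:8]=[CH:4]CO[C@@]1(C(N(CC)c2ccccc21)=O)C(=C)c1onc(n1)-c1ccccc1.c1([C:1]#[N+:7][O-:3])ccc(F)cc1>>N1(c2c(cccc2)[C@](OC[C@@H:4]2[CH2:8][C:1](=[N:7][O:3]2)c2ccc(cc2)F)(C1=O)C(=C)c1onc(n1)-c1ccccc1)CC`, and what energy does that arrangement cost?

As drawn, the step is a cycloaddition of a nitrile oxide to a terminal alkene.

The drawn structures fix the atoms involved. In the substrate, C4 and C8 are the two carbons of the allyl double bond: C8 is a methylene end carrying two hydrogens, whereas C4 carries one hydrogen and a methylene group. That methylene group is joined through an ether oxygen to a quaternary ring carbon of the N-ethyl lactam fused to a benzene ring. The same quaternary carbon bears a second alkene, attached to a five-membered ring with two nitrogens and one oxygen, and this alkene appears unchanged in the product. In the nitrile oxide, C1 carries the para-fluorophenyl ring and is triply bonded to N7, which bears a formal positive charge; O3, bonded to N7, bears a formal negative charge. Two bonds form, C8-C1 and C4-O3, and none breaks as drawn. C8-C4 drops to a single bond, and C1-N7 drops to a double bond. The new ring of the product has five members, with oxygen and nitrogen adjacent. A neural network potential named OrbMol v2 provided both geometries and energies. The potential aims to copy ωB97M-V with def2-TZVPD. Geometries and energies both include a correction from a small network trained on like steps at the potential's target DFT level.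

Are the two forming bonds equally long at the transition state? The computed structure has lengths of 2.16 Å for C8-C1 and 2.30 Å for C4-O3 at the saddle point. Against these stand a C8-C1 distance of 1.50 Å at the product end of the path and a C4-O3 distance of 1.45 Å at the product end of the path.

GFN2-xTB supplied the Wiberg bond orders and the charges. How far has each new bond formed in the saddle-point structure? The computed values are a C8-C1 bond order of 0.26 at the saddle point and a C4-O3 bond order of 0.18. And the bonds within the two partners? The same structure carries a C8-C4 bond order of 1.69, a C1-N7 bond order of 2.08 and an N7-O3 bond order of 1.37.

Which partner supplies charge to the other? In the calculation, the substrate has given up electron density at the transition state, and the fluorophenyl nitrile oxide has taken up electron density at the saddle point.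

What remains is the energy. Barriers are counted from the complex of the two partners, in gas-phase electronic energy. The calculation places the transition state at a 19.8 kcal/mol barrier. For the step as a whole, the computed value is a -43.8 kcal/mol reaction energy from one end of the path to the other. Just one starting arrangement and conformer of the partners was followed.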